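`COC(=O)CC[S:9]C.C=C[CH2:5][Cl:7]`

Notes on this step. Two bonds to keep track of: S9-C5 forms and C5-Cl7 breaks. The reaction as drawn: `COC(=O)CC[S:9]C.C=C[CH2:5][Cl:7]>>C=C[CH2:5][S@+:9](C)CCC(=O)OC.[Cl-:7]`. As drawn, from left to right, this step is a bimolecular alkylation of a sulfide by an alkyl halide to a sulfonium salt.

On the left, S9 sits in the sulfide `COC(=O)CC[S:9]C`, bonded to a methyl group and to a two-carbon chain that ends in a methyl ester. C5 is the methylene carbon of `C=C[CH2:5][Cl:7]`, bonded to Cl7 and to the vinyl group. On the right, S9 carries three carbon groups and a formal positive charge: the methyl group, the ester chain and the methylene carbon C5 with its vinyl group. Cl7 stands alone as chloride with a formal negative charge. The vinyl group and the ester group stay as drawn on both sides. Three things are open for me: where the transition state lies, how high the barrier is, and what order the two bond changes take.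

Conventions for these notes: energies are given in electronic energy at B3LYP-D3(BJ)/ma-def2-SVP (with p functions on hydrogen) in a conductor-like polarizable continuum model of acetonitrile, unless something else is named, and a barrier is counted from the complex of the two partners; the geometries were optimised in that medium too. Also, bond orders are Wiberg bond orders in the IAO basis.

C5 is the atom to watch, with its distances to S9 and Cl7. At 1% of the stretch of the path in which the bonds change the electronic energy at B3LYP-D3(BJ)/ma-def2-SVP (with p functions on hydrogen) in a conductor-like polarizable continuum model of acetonitrile is 3.1 kcal/mol above the complex of the two partners, with S9-C5 at 3.08 Å (bond order 0.03), C5-Cl7 at 1.94 Å (0.84).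

Where does the transition state lie? The transition state lies at 46% of the stretch of the path in which the bonds change.

How high is the barrier? The calculation gives a barrier in electronic energy above the complex of the two partners at B3LYP-D3(BJ)/ma-def2-SVP (with p functions on hydrogen) in a conductor-like polarizable continuum model of acetonitrile that comes to 11.1 kcal/mol. Right beside it stands a barrier in electronic energy above the complex of the two partners at ωB97M-V/def2-TZVP//B3LYP-D3(BJ)/ma-def2-SVP (with p functions on hydrogen) in a conductor-like polarizable continuum model of acetonitrile that comes to 21.6 kcal/mol.

How far have the bond changes come at the transition state? Judged by how far the bond changes have come at the transition state, 47% on average (under 40% early, over 60% late), the transition state is central; the per cent of the stretch says where it lies on the way, which is another measure.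

Which of S9-C5 and C5-Cl7 has come further there? C5-Cl7 is further along than S9-C5 at the transition state.

Do S9-C5 and C5-Cl7 change together or one after the other? Along the path S9-C5 lags behind C5-Cl7.

At what point of the stretch does each bond reach the middle of its change? C5-Cl7 reaches half of its change at 36% of the stretch of the path in which the bonds change, and S9-C5 reaches half of its change at 62% of that stretch. The path has a single stage.

Next, look again at S9-C5 and C5-Cl7, on the product side of the transition state. At 73% of the stretch of the path in which the bonds change the electronic energy at B3LYP-D3(BJ)/ma-def2-SVP (with p functions on hydrogen) in a conductor-like polarizable continuum model of acetonitrile is 7.5 kcal/mol above the complex of the two partners, with S9-C5 at 2.30 Å (bond order 0.60), C5-Cl7 at 2.79 Å (0.12).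

The point at 73% of that stretch is not the path's end: its energy stands 16.4 kcal/mol above the minimum at the product end of the path. For the whole step the calculation has a reaction energy of -8.9 kcal/mol in electronic energy between the minima at the two ends of the path at B3LYP-D3(BJ)/ma-def2-SVP (with p functions on hydrogen) in a conductor-like polarizable continuum model of acetonitrile.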